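The question is which bonds change in the step `C[C@H:4]([N:3]=[C:5]=O)[OH:9]>>C/[CH:4]=[N:3]\[C:5](=O)[OH:9]`, and what barrier the calculation gives it.

As drawn, C4 carries a methyl group, one hydrogen, the hydroxyl oxygen O9 and the nitrogen N3; these are four different groups, so C4 is a stereocentre in the reactant. N3 is the nitrogen of an isocyanate group: a single bond joins it to C4 and a double bond joins it to C5. C5 has two neighbours, N3 and the terminal oxygen, with a double bond to each, and it bears no hydrogen. O9 and C5 are unbonded in the reactant; they are linked through C4 and N3, three bonds apart.

Its class: steps of two public data sets, computed anew, in which bonds between the same elements form, break and change their order in the same pattern.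

Reactant and product are isomers, neutral as drawn, and neither molecule holds a ring. One molecule rearranges, and no second molecule takes part. The hydroxyl group passes from C4 to C5, the central carbon of the isocyanate group. One bond forms and one breaks: the new O9-C5 bond forms, and C4-O9 breaks. Two further bonds change their order: N3-C5 drops to a single bond, and C4-N3 rises to a double bond. At the saddle point the reacting atoms C4, N3, C5 and O9 form a ring of four atoms. The methyl group and the hydrogen on C4 stay in place, as do the terminal oxygen on C5 and the hydrogen on O9. The product is an imine with a carbamic acid group on its nitrogen: C4 now bears a double bond to N3 and is no stereocentre, and C5 now bears the hydroxyl group beside its carbonyl oxygen.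

Gas phase, electronic energies, barriers from the minimum at the reactant end of the path; the geometries come from B3LYP-D3(BJ)/def2-SVP.

At M06-2X/def2-TZVP this step's barrier is 51.7 kcal/mol, at ωB97M-V/def2-TZVP 47.5 kcal/mol: a move by -4.2 kcal/mol.

The class's own record, 72 steps computed alike: a median move of -3.7 kcal/mol, eight of ten from -4.5 kcal/mol to -2.5 kcal/mol: this step lies inside that span.

What to allow for on a next step of this class computed alike: 1.2 kcal/mol around the barrier at M06-2X/def2-TZVP with the class's median added, as in eight of ten or more of these steps.

This step's own sum, 48.0 kcal/mol, misses its barrier at ωB97M-V/def2-TZVP by 0.5 kcal/mol: within the allowance; taken as it is, the barrier at M06-2X/def2-TZVP misses that at ωB97M-V/def2-TZVP by 4.2 kcal/mol; this step is one of the 72 steps counted.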